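Student: How high is the barrier of this step, and how far does the number differ from one level of theory to another?

Tutor: Let us start from the drawing, `O=[C:3]=[C:7](F)F.[CH:6]#[CH:1]>>O=[C:3]1[C:7](F)(F)[CH:1]=[CH:6]1`. On the left, C3 carries a doubly bonded oxygen and is joined to C7, and C7 carries two fluorine atoms. In the other molecule, C1 and C6 each carry one hydrogen and share a triple bond. On the right, the four carbons C3, C7, C1 and C6 make a ring, with the oxygen still on C3 and both fluorine atoms still on C7. Two bonds form, C7-C1 and C3-C6. C7-C3 drops to a single bond, and C6-C1 is drawn triple on the left and double on the right. As drawn, from left to right, this step is a [2+2] cycloaddition of a ketene with an alkyne to a cyclobutenone.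

A drawing carries no energy, so we turn to the calculation. The saddle point and the minima on both sides were optimised at B3LYP-D3(BJ)/def2-SVP, and every other level here is a single point on those geometries. That leaves three questions. How high is the barrier at each level? What reaction energy does each level give? And how far does each barrier lie from the one at the level of the geometry?

What follows is electronic energy at B3LYP-D3(BJ)/def2-SVP in the gas phase wherever nothing else is named, with each barrier counted from the separated molecules. For the saddle point, the calculation starts us with a barrier of 6.3 kcal/mol in electronic energy above the separated molecules at B3LYP-D3(BJ)/def2-SVP in the gas phase. Now take a new basis set under the same method, and the step has a barrier of 8.1 kcal/mol in electronic energy above the separated molecules at B3LYP-D3(BJ)/def2-TZVP//B3LYP-D3(BJ)/def2-SVP in the gas phase. Another functional with another basis set brings a barrier of 9.8 kcal/mol in electronic energy above the separated molecules at M06-2X/6-311+G(d,p)//B3LYP-D3(BJ)/def2-SVP in the gas phase. A third functional comes in three basis sets, and the one we met at the start brings a barrier of 10.0 kcal/mol in electronic energy above the separated molecules at ωB97X-D/def2-SVP//B3LYP-D3(BJ)/def2-SVP in the gas phase. Its next basis set brings a barrier of 10.9 kcal/mol in electronic energy above the separated molecules at ωB97X-D/6-311+G(d,p)//B3LYP-D3(BJ)/def2-SVP in the gas phase. The last of the three brings a barrier of 11.7 kcal/mol in electronic energy above the separated molecules at ωB97X-D/def2-TZVP//B3LYP-D3(BJ)/def2-SVP in the gas phase.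

Now the ring itself: what do the two ends of the path give, level by level? The step carries a reaction energy of -72.5 kcal/mol in electronic energy between the separate, relaxed molecules of the two sides at B3LYP-D3(BJ)/def2-SVP in the gas phase. Beside it stands a reaction energy of -67.3 kcal/mol in electronic energy between the separate, relaxed molecules of the two sides at B3LYP-D3(BJ)/def2-TZVP//B3LYP-D3(BJ)/def2-SVP in the gas phase. Then comes a reaction energy of -70.6 kcal/mol in electronic energy between the separate, relaxed molecules of the two sides at M06-2X/6-311+G(d,p)//B3LYP-D3(BJ)/def2-SVP in the gas phase. The third functional gives a reaction energy of -78.0 kcal/mol in electronic energy between the separate, relaxed molecules of the two sides at ωB97X-D/def2-SVP//B3LYP-D3(BJ)/def2-SVP in the gas phase. Next stands a reaction energy of -73.8 kcal/mol in electronic energy between the separate, relaxed molecules of the two sides at ωB97X-D/6-311+G(d,p)//B3LYP-D3(BJ)/def2-SVP in the gas phase. The list closes with a reaction energy of -72.6 kcal/mol in electronic energy between the separate, relaxed molecules of the two sides at ωB97X-D/def2-TZVP//B3LYP-D3(BJ)/def2-SVP in the gas phase.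

Back to the barrier, for your second question, with the levels in the same order. In electronic energy in the gas phase, the change from B3LYP-D3(BJ)/def2-SVP to B3LYP-D3(BJ)/def2-TZVP//B3LYP-D3(BJ)/def2-SVP raises the barrier, counted from the separated molecules, by 1.8 kcal/mol. For the second functional, in electronic energy in the gas phase, the change from B3LYP-D3(BJ)/def2-SVP to M06-2X/6-311+G(d,p)//B3LYP-D3(BJ)/def2-SVP raises the barrier, counted from the separated molecules, by 3.5 kcal/mol. With the third functional we go through its basis sets one by one. In electronic energy in the gas phase, the change from B3LYP-D3(BJ)/def2-SVP to ωB97X-D/def2-SVP//B3LYP-D3(BJ)/def2-SVP raises the barrier, counted from the separated molecules, by 3.7 kcal/mol. In electronic energy in the gas phase, the change from B3LYP-D3(BJ)/def2-SVP to ωB97X-D/6-311+G(d,p)//B3LYP-D3(BJ)/def2-SVP raises the barrier, counted from the separated molecules, by 4.6 kcal/mol. In electronic energy in the gas phase, the change from B3LYP-D3(BJ)/def2-SVP to ωB97X-D/def2-TZVP//B3LYP-D3(BJ)/def2-SVP raises the barrier, counted from the separated molecules, by 5.4 kcal/mol.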